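`[CH3:6][OH:7].COc1ccc([C@@H](C)[CH:8]=[O:3])cc1`

Which bonds have to be made and broken in this step, with H6-C8 and H7-O3 to be made and H6-C6 and O7-H7 to be broken, and what stands at the reacting atoms in `[CH3:6][OH:7].COc1ccc([C@@H](C)[CH:8]=[O:3])cc1>>[CH2:6]=[O:7].COc1ccc([C@@H](C)[CH2:8][OH:3])cc1`?

The step drawn here, read from left to right, is an uncatalysed transfer of two hydrogens from an alcohol to a carbonyl group.

The alcohol is methanol, `[CH3:6][OH:7]`: C6 carries H6 and two further hydrogens, and O7 carries H7. The carbonyl compound is the aldehyde `COc1ccc([C@@H](C)[CH:8]=[O:3])cc1`. Its C8 is double-bonded to O3 and carries one hydrogen and a stereogenic carbon. That carbon bears a methyl group, a hydrogen and a benzene ring, and the ring has a methoxy group at the position opposite. H6 leaves C6 and passes to C8, where H6-C8 forms. H7 leaves O7 and passes to O3, where H7-O3 forms. C6-O7 rises to a double bond. C8-O3 drops to a single bond. The products are formaldehyde, `[CH2:6]=[O:7]`, and the alcohol `COc1ccc([C@@H](C)[CH2:8][OH:3])cc1`, in which C8 carries two hydrogens and O3 carries the former H7.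

Each barrier stands above the separated molecules; the level is B3LYP-D3(BJ)/def2-SVP throughout, and the kind of energy is electronic; a solvent model enters by single points alone, on the geometries optimised in the gas phase. This step's barrier stands at 22.0 kcal/mol in the gas phase and at 24.1 kcal/mol in a conductor-like polarizable continuum model of acetonitrile, a shift of +2.1 kcal/mol with the change of medium. Across the 249 steps counted in this class, the shifts centre on a median of +2.4 kcal/mol, with eight of ten inside +1.7 kcal/mol to +3.0 kcal/mol; this step, itself counted, lies within that span. For a further step that belongs to this class, its barrier in the gas phase plus 2.4 kcal/mol stands for the one in the conductor-like model of acetonitrile, plus or minus 0.7 kcal/mol, the farthest that the span runs from its median; that margin is on the change of medium alone. Taking this step as the case, 22.0 kcal/mol plus 2.4 kcal/mol is 24.4 kcal/mol; the barrier computed in the conductor-like model of acetonitrile is 24.1 kcal/mol, so that 0.3 kcal/mol lies between the two, inside the margin; had nothing been added, 2.1 kcal/mol would lie between the two. B3LYP-D3(BJ)/def2-SVP puts this step's gas-phase barrier too low: on the same geometries ωB97M-V/def2-TZVP gives 30.1 kcal/mol.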